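Look first at what is drawn. In the diene `F[C:5]([CH:3]=[CH2:6])=[CH2:2]` the fluorine sits on C5, an inner carbon, which is bonded to the methylene end C2 and to C3. C3 in turn carries the other methylene end, C6. In the ester `COC(=O)[CH:9]=[CH2:8]` the ester group sits on C9, and C8 is a methylene end with nothing on it.

So what can happen when you bring the two together? Each end of the diene must bond to one carbon of the partner, and there are two ways to pair them. Which carbon of the diene meets C8? On the meta paths C6-C8 forms and C2-C9 forms, as in `F[C:5]([CH:3]=[CH2:6])=[CH2:2].COC(=O)[CH:9]=[CH2:8]>>COC(=O)[C@@H:9]1[CH2:2][C:5](F)=[CH:3][CH2:6][CH2:8]1`. On the para paths C6-C9 forms and C2-C8 forms, as in `F[C:5]([CH:3]=[CH2:6])=[CH2:2].COC(=O)[CH:9]=[CH2:8]>>COC(=O)[C@@H:9]1[CH2:6][CH:3]=[C:5](F)[CH2:2][CH2:8]1`. Whichever pairing you take, C3-C5 rises to a double bond, C6-C3 drops to a single bond, C5-C2 drops to a single bond, and the old double bond of the ester drops to a single bond. Each pairing then goes by two names, endo and exo, and at the transition states of all four paths the ester carbonyl is s-cis to the reacting double bond beside it. At each transition state the reacting atoms form a ring of six atoms. You end up with a drawn ring of six atoms, such as `COC(=O)[C@H]1CCC=C(F)C1` from the endo meta path or `COC(=O)[C@@H]1CC=C(F)CC1` from the endo para path.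

Which path would you bet on from the structures alone? The forecaster reasoned that the ester group would pull electron density out of its partner and make C8 the carbon most eager to accept. It thought that the fluorine on C5 would donate through its lone pairs and enrich C2 more than C6. It reasoned that C2 should meet C8 and that C6 should meet C9, and it judged that the para pairing should therefore lie below the meta pairing. The forecaster thought that the ester carbonyl would gain a contact with C3 and C5 in the endo arrangement. The forecaster expected that endo would lie below exo for either pairing, and that this gap would be smaller than the gap between the pairings.

Now the calculation, under one convention: unless something else is named, an energy here is an electronic energy at ωB97M-V/def2-TZVP on geometries from B3LYP-D3(BJ)/def2-SVP in the gas phase, and a barrier is counted from the separated molecules. The blind forecast that the barriers would rise in the order the endo para path, the exo para path, the endo meta path and the exo meta path stays open: the calculation does not settle it: in rising order of the barrier in electronic energy above the separated molecules at ωB97M-V/def2-TZVP//B3LYP-D3(BJ)/def2-SVP in the gas phase: the exo para path, 17.8 kcal/mol, and the endo para path, 18.0 kcal/mol, and the endo meta path, 18.2 kcal/mol, and the exo meta path, 18.6 kcal/mol, about the same.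

How wide is the whole field? The series shows a range of 0.8 kcal/mol between the lowest and the highest value of the barrier in electronic energy above the separated molecules at ωB97M-V/def2-TZVP//B3LYP-D3(BJ)/def2-SVP in the gas phase in the series. Across the two pairings, the barrier in electronic energy above the separated molecules at ωB97M-V/def2-TZVP//B3LYP-D3(BJ)/def2-SVP in the gas phase of the endo meta path and that of the exo para path lie 0.4 kcal/mol apart, which counts as about the same. And the two para paths, set side by side? The barrier in electronic energy above the separated molecules at ωB97M-V/def2-TZVP//B3LYP-D3(BJ)/def2-SVP in the gas phase of the endo para path and that of the exo para path lie 0.2 kcal/mol apart, which counts as about the same. The exo para path and the endo para path lie too close to name a winner.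

Now open up the transition states, and fix one term before you do. By bond order is meant the Wiberg bond order in the IAO basis, by charge the IAO charge, at B3LYP-D3(BJ)/def2-SVP. The transition state is early in all four paths. What do the two new bonds look like on the meta side? C6-C8 at the transition state of the endo meta path, 2.11 Å, is shorter than C2-C9, 2.42 Å. Next to it, C2-C9 at the transition state of the exo meta path, 2.44 Å, is longer than C6-C8, 2.10 Å. And on the para side? C2-C8 at the transition state of the exo para path, 2.09 Å, is shorter than C6-C9, 2.47 Å. Put in terms of progress, at the transition state of the exo para path, C6-C9 is less advanced than C2-C8. The endo partner comes next: C2-C8 at the transition state of the endo para path, 2.11 Å, is shorter than C6-C9, 2.45 Å. Here too, C2-C8 is further along than C6-C9 at the transition state of the endo para path.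

What about the far side of each path, the finished rings? In rising order of the reaction energy in electronic energy between the separate, relaxed molecules of the two sides at ωB97M-V/def2-TZVP//B3LYP-D3(BJ)/def2-SVP in the gas phase: the endo para path, -47.2 kcal/mol, and the exo para path, -47.1 kcal/mol, and the endo meta path, -46.8 kcal/mol, and the exo meta path, -46.8 kcal/mol, about the same.

One last pair of numbers concerns the two para paths at the level of the geometries. There the calculation has a barrier on the exo para path of 11.2 kcal/mol in electronic energy above the separated molecules at B3LYP-D3(BJ)/def2-SVP in the gas phase. Beside it stands a barrier on the endo para path of 11.1 kcal/mol in electronic energy above the separated molecules at B3LYP-D3(BJ)/def2-SVP in the gas phase.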